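Student: How much does the barrier of one reaction depend on the level of theory I pick?

Tutor: Let us take one case and start with the drawing: `C[C:3](O)=[O:6].C=[C:5]=[C:1](C)C>>C=[C:5]1[C@:3](C)(O)[O:6][C:1]1(C)C`. On the left, C3 carries a methyl group and a hydroxyl group and is double-bonded to O6. In the other molecule, C1 carries two methyl groups and is double-bonded to C5, and C5 is in turn double-bonded to a methylene end. Now read across the arrow. C3-C5 is a new bond, and O6-C1 is a new bond. C1-C5 drops to a single bond, and C3-O6 drops to a single bond. The product holds a ring of four atoms: C1, C5, C3 and O6. The methylene end keeps its double bond to C5 and stands outside that ring.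

In the calculation, the saddle point and the minima on both sides were optimised at B3LYP-D3(BJ)/def2-SVP in the gas phase. At that saddle point the reacting atoms form a ring of four atoms. Every other level here is a single point on those same geometries. Two questions are open. How high does the saddle point stand above the separated molecules at each level? And how far does each number lie from the value at the geometry's own level?

Unless something else is named, an energy here is an electronic energy at B3LYP-D3(BJ)/def2-SVP in the gas phase, and a barrier is counted from the separated molecules. The step then carries a 50.6 kcal/mol barrier in electronic energy above the separated molecules at B3LYP-D3(BJ)/def2-SVP in the gas phase. The first of the single points delivers a 58.2 kcal/mol barrier in electronic energy above the separated molecules at B3LYP/def2-SVP//B3LYP-D3(BJ)/def2-SVP in the gas phase. The second delivers a 57.1 kcal/mol barrier in electronic energy above the separated molecules at M06-2X/def2-TZVP//B3LYP-D3(BJ)/def2-SVP in the gas phase. The third delivers a 54.1 kcal/mol barrier in electronic energy above the separated molecules at ωB97M-V/def2-TZVP//B3LYP-D3(BJ)/def2-SVP in the gas phase.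

Now hold each of these against the geometry's own level, in the same order. For the first single point, going from B3LYP-D3(BJ)/def2-SVP to B3LYP/def2-SVP//B3LYP-D3(BJ)/def2-SVP, in electronic energy in the gas phase, raises the barrier, counted from the separated molecules, by 7.6 kcal/mol. For the second, going from B3LYP-D3(BJ)/def2-SVP to M06-2X/def2-TZVP//B3LYP-D3(BJ)/def2-SVP, in electronic energy in the gas phase, raises the barrier, counted from the separated molecules, by 6.5 kcal/mol. For the third, going from B3LYP-D3(BJ)/def2-SVP to ωB97M-V/def2-TZVP//B3LYP-D3(BJ)/def2-SVP, in electronic energy in the gas phase, raises the barrier, counted from the separated molecules, by 3.4 kcal/mol.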